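`C/[N:6]=[C:1](C)/[CH:9]=[C:7](/C)[O:3][C:2](C)=O`

An acetyl group, with C2 as its carbonyl carbon, sits on O3 of the reactant, and a methyl group sits on N6, the imine nitrogen: `C/[N:6]=[C:1](C)/[CH:9]=[C:7](/C)[O:3][C:2](C)=O>>C[N:6](/[C:1](C)=[CH:9]\[C:7](C)=[O:3])[C:2](C)=O`.

As drawn, from left to right, this step is a 1,5-shift of an acyl group from oxygen to nitrogen.

What is each molecule? The reactant is an enol ester at one end and an imine at the other. The product is an enamide: N6 now bears the acetyl group, and C7 is the carbonyl carbon of a ketone, with O3 as its oxygen. Each side holds one neutral molecule made of the same atoms.

Which bonds are new on the product side, and which are gone? N6-C2 forms, a new bond from the nitrogen to the carbonyl carbon of the acetyl group. O3-C2 breaks, the bond that held that carbon on the enol oxygen.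

What becomes of the bonds between O3 and N6? C7-O3 rises to a double bond and C1-C9 rises to a double bond. C9-C7 drops to a single bond and N6-C1 drops to a single bond.

What else sits at the atoms that change their bonds? C1 and C7 each bear a methyl group, and C9 bears one hydrogen.

Everything here is at B3LYP-D3(BJ)/def2-SVP in the gas phase, the geometries and harmonic frequencies too; for both reaction energies the reactant side's energy is taken off the product side's: a difference between the reactant and the product, each at its lowest located minimum; in this class one molecule becomes another; each species counts as an ideal gas at 1 atm, 298.15 K. This step's reaction energy: -11.1 kcal/mol in electronic energy, -10.0 kcal/mol in free energy; the correction is +1.1 kcal/mol. +0.5 kcal/mol is the entropy term by itself: with the count of molecules unchanged, translation carries over and rotation nearly so; the rest of the correction, +0.6 kcal/mol, is zero-point energy and thermal enthalpy. Taking every class together, over 14,077 computed steps in which one molecule becomes another, none larger than 26 non-hydrogen atoms, around a median of 0.0 kcal/mol, four in five of the corrections lie from -1.7 kcal/mol to +2.8 kcal/mol; so a step of no known class is estimated by its electronic reaction energy unchanged, with 2.8 kcal/mol as the margin. In this one class 156 steps are counted: median correction +1.4 kcal/mol, four fifths of them between +0.5 kcal/mol and +2.4 kcal/mol; this step lies inside that range. The finer rule puts the reaction energy in free energy of a further step of the class at its electronic reaction energy plus 1.4 kcal/mol, margin 1.0 kcal/mol, as far as that range reaches from the median; it is the correction's spread that the margin measures: how accurate the reaction energy is at this level is another matter. Worked on this step, the rule by the count of molecules keeps -11.1 kcal/mol; computed: -10.0 kcal/mol; 1.1 kcal/mol apart, inside the count's margin of 2.8 kcal/mol. With the class known, -11.1 kcal/mol plus 1.4 kcal/mol comes to -9.7 kcal/mol, which leaves 0.3 kcal/mol to the computed -10.0 kcal/mol, inside the class's margin of 1.0 kcal/mol; here the class's rule comes nearer.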